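Five atoms make up the ring in which the bonds change at the saddle point, and all five carry labels in this reaction: `CC(C)/[CH:6]=[S+:1]/[O-:5].CN(C)C(=O)[CH:2]=[CH2:3]>>CC(C)[C@@H:6]1[S:1][O:5][CH2:3][C@@H:2]1C(=O)N(C)C`. Take the left partner. It holds a chain of three atoms, C6, S1 and O5. C6 carries one hydrogen and an isopropyl group and is double-bonded to S1. S1 bears a formal plus charge, O5 bears a formal minus charge, and the two are joined by a single bond. The right partner is an alkene with a dimethylamide group on C2, and C3 is a methylene end with two hydrogens.

Now look at the product. It is a saturated ring of five atoms, and walking around it gives C6, S1, O5, C3, C2 and back to C6. Sulfur and oxygen stay neighbours in it, and both formal charges are gone. Two bonds must form to make this ring. C6-C2 forms between the two carbons that carry the substituents, so the isopropyl group and the dimethylamide group end up on neighbouring ring carbons. O5-C3 forms at the other end and ties the oxygen to the methylene carbon. No bond breaks as drawn. C6-S1 drops to a single bond, and C2-C3 drops to a single bond. S1-O5 is drawn single on both sides. The three-atom chain adds across the two carbons of the alkene in the same step, and the drawing shows two new stereocentres, at C6 and at C2. The transition state on this path is endo, with the amide carbonyl group s-cis to the C2-C3 double bond. How high is the barrier to this step?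

No structure was relaxed in a solvent: each number there rests on single points at the gas-phase geometries and is set against the gas phase; energies are electronic, at B3LYP-D3(BJ)/def2-SVP, the barrier counted from the complex of the two partners; 0.5 kcal/mol or less counts as about the same. For the closing of this ring the calculation gives a barrier of 12.2 kcal/mol in the gas phase. In the conductor-like model acetonitrile raises the barrier by 1.3 kcal/mol and toluene raises it by 0.7 kcal/mol. In SMD acetonitrile raises the barrier by 0.9 kcal/mol and toluene raises it by 0.4 kcal/mol: the second counts as about the same as in the gas phase. For each solvent the two continuum models, the conductor-like one and SMD, give barriers within 0.5 kcal/mol of each other. The charges are IAO charges. The labelled atoms are C6, S1 and O5 of the left partner and C2 and C3 of the alkene: C6-C2 and O5-C3 form, while C6-S1 and C2-C3 each drop to a single bond. Signs aside, the labelled atoms bear 0.50 e less charge at the transition state than at the reactant end of the path. Of every 100 steps computed alike whose labelled atoms bear over 0.10 e less charge, signs aside, at the transition state, acetonitrile in the conductor-like model lowers the barrier in 31, leaves it about the same in 36 and raises it in 33: this step is one of the 33 with the higher barrier; in SMD acetonitrile raises this step's barrier. A basis as small as def2-SVP describes oxidised sulfur poorly. With the geometries unchanged, a better level, ωB97M-V/def2-TZVP, gives this step a gas-phase barrier of 20.3 kcal/mol.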